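For the step `C1C[N+:9]([O-:6])=[CH:2]C1.Fc1ccc([C:7](c2ccccc2)=[S:8])cc1>>Fc1ccc([C@@:7]2(c3ccccc3)[O:6][N:9]3CCC[C@H:2]3[S:8]2)cc1`, which bonds have to be made and broken, between which labelled atoms, and what sits at the reacting atoms? The step drawn here, read from left to right, is a 1,3-dipolar cycloaddition of a nitrone to a thiocarbonyl group. The other way round in which these two partners could join is not computed here, so this calculation says nothing on which way round is preferred. The bonds to be made are C2-S8 and O6-C7: two bonds form, each joining an atom of one molecule to an atom of the other. As drawn, no atoms part company; what goes is one bond out of each of two double bonds. C2-N9 drops to a single bond, and S8-C7 drops to a single bond. On the left stands the nitrone `[O-:6][N+:9]1=[CH:2]CCC1`, a ring of five atoms that holds N9 and C2 and is completed by three methylene groups. N9 carries a formal positive charge, O6 carries a formal negative charge, and C2 bears one hydrogen. Beside it stands the thiocarbonyl partner `Fc1ccc([C:7](=[S:8])c2ccccc2)cc1`, in which C7 carries a phenyl group and a para-fluorophenyl group. On the right stands one molecule, `Fc1ccc([C@@:7]2(c3ccccc3)[O:6][N:9]3CCC[C@H:2]3[S:8]2)cc1`. Its new ring has five atoms, in the sequence C7, O6, N9, C2, S8, and it shares N9 and C2 with the ring that came from the nitrone, which has become saturated. The formal charges on N9 and O6 are gone. C2 and C7 are both stereocentres in the product as drawn. Both reaction energies are taken between the separate, relaxed molecules of the two sides, the reactant side's energy being taken off the product side's; in this class two molecules become one; the level is B3LYP-D3(BJ)/def2-SVP in the gas phase, for geometries and harmonic frequencies too. This step's reaction energy: -19.6 kcal/mol in electronic energy, -17.3 kcal/mol with zero-point energy; the correction is +2.3 kcal/mol. Every vibration keeps some energy even at absolute zero, its zero-point energy; where two molecules join, part of their translation and rotation turns into new vibrations, which add to the product side's zero-point energy. Leaving the class aside and counting all 22,029 computed steps in which two molecules become one, none larger than 28 non-hydrogen atoms, the corrections have their median at +4.5 kcal/mol; +3.4 kcal/mol to +5.6 kcal/mol holds four in five; for a similar step of a class not counted here: add 4.5 kcal/mol to its electronic reaction energy; margin 1.1 kcal/mol. That count is mostly of cycloadditions, though, and a whole class of any kind can lie outside its margin. Within the class, over 40 counted steps, the correction has its median at +3.5 kcal/mol; +2.9 kcal/mol to +4.0 kcal/mol holds four of five; this step's own correction lies under that range. On a further step of the class the estimate of the reaction energy with zero-point energy is its electronic reaction energy plus 3.5 kcal/mol, give or take 0.6 kcal/mol (how far that range reaches from its median); the margins told here describe the correction's spread, not the reaction energy's accuracy. On this step the coarser rule gives -15.1 kcal/mol against -17.3 kcal/mol computed: 2.2 kcal/mol apart, outside the coarser rule's margin of 1.1 kcal/mol. With the class known, -19.6 kcal/mol plus 3.5 kcal/mol comes to -16.1 kcal/mol, which leaves 1.2 kcal/mol to the computed -17.3 kcal/mol, outside the class's margin of 0.6 kcal/mol; the nearer estimate is the class's.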